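The reactant `CC(C)(C[CH2:7]O)[C:1](=O)[OH:9]` carries a carboxylic acid group and a primary alcohol at the two ends of a short chain. C1 is the acid carbon; it bears a carbonyl oxygen, the hydroxyl oxygen O9 and a quaternary carbon with two methyl groups. One methylene group separates that quaternary carbon from C7, which bears a hydroxyl group of its own and the hydrogen H7. The labelled reaction is `CC(C)(C[CH2:7]O)[C:1](=O)[OH:9]>>CC1(C)C[CH:7](O)[C:1]1=O.[OH2:9]`. Four bonds change. C7-C1 forms and O9-H7 forms, while C7-H7 breaks and C1-O9 breaks. The products are the ring ketone `CC1(C)C[CH:7](O)[C:1]1=O`, whose ring as drawn has four carbon atoms, and water, `[OH2:9]`. The reacting atoms C7, H7, O9 and C1 form a ring of four atoms at the transition state.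

From the structures alone, the forecaster reasoned that nothing in the molecule would ease a hydrogen transfer through so small an arrangement joined to the closing of a small ring. The hydroxyl group on C7 might support positive character there, but the forecaster argued that the hydrogen would go to an oxygen that is itself leaving C1. The forecaster thought that the two methyl groups could bring the chain ends near each other and that this would not be enough. It therefore expected a very costly climb. The forecaster judged the products to be the poorer side in energy, and it expected a late transition state for that reason. On the sequence, the forecaster expected C7-H7 to stretch before C7-C1 changes, because hydrogen motion should be cheap and C7-C1 could form only once C1 has begun to release O9. The whole change should pass through a single stage.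

Two conventions come before the numbers. For the energies, unless something else is named, an energy here is an electronic energy at B3LYP-D3(BJ)/def2-SVP in the gas phase, and a barrier is counted from the minimum at the reactant end of the path. For the bonds, by bond order is meant the Wiberg bond order in the IAO basis, by charge the IAO charge.

The place to look at on the way up is the four-atom ring, with the distance from H7 to O9 and the bond from C1 to its hydroxyl oxygen: 23% into the stretch of the path in which the bonds change, the electronic energy at B3LYP-D3(BJ)/def2-SVP in the gas phase stands at 56.0 kcal/mol above the minimum at the reactant end of the path; C7-C1 is 2.23 Å long (bond order 0.06), O9-H7 is 1.72 Å long (0.04), C7-H7 is 1.09 Å long (0.78), C1-O9 is 1.70 Å long (0.71). The top of the path comes next, and here the transition state lies at 43% of the stretch of the path in which the bonds change. The calculation finds a barrier in electronic energy above the minimum at the reactant end of the path at B3LYP-D3(BJ)/def2-SVP in the gas phase that comes to 86.8 kcal/mol. A single-point energy on the same geometry gives a barrier in electronic energy above the minimum at the reactant end of the path at ωB97M-V/def2-TZVP//B3LYP-D3(BJ)/def2-SVP in the gas phase that comes to 90.1 kcal/mol. Regarding the height, the blind forecast of 78.0 kcal/mol for the barrier in electronic energy above the minimum at the reactant end of the path at B3LYP-D3(BJ)/def2-SVP in the gas phase lies 8.8 kcal/mol under the calculated value. On the position of the saddle point: the blind forecast that the transition state would be late does not hold: judged by how far the bond changes have come, the transition state is central.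

How do the four bonds share the motion? For the hydrogen that changes partners, along the path C7-H7 and O9-H7 change together. Each bond also has its own midpoint: C7-H7 reaches half of its change at 40% of the stretch of the path in which the bonds change, and C7-C1 reaches half of its change at 49% of that stretch. The blind forecast that C7-H7 would change before C7-C1 along the path has the numbers leaning in its favour: they put C7-H7 ahead, though not by enough on every measure for a firm call. As to the form of the profile, the forecast that the path would run in one stage holds: the path runs in one stage.

What remains is the product end, where the water molecule and the new ring bond are the things to inspect: 100% into the stretch of the path in which the bonds change, the electronic energy at B3LYP-D3(BJ)/def2-SVP in the gas phase stands at 47.5 kcal/mol above the minimum at the reactant end of the path; C7-C1 is 1.75 Å long (bond order 0.81), O9-H7 is 0.97 Å long (0.84), C7-H7 is 2.45 Å long (0.00), C1-O9 is 2.22 Å long (0.12).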